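Notes to self, reading the drawing through: `C/[C:4](=[CH:7]/[C:6](C(F)(F)F)=[O:1])[O:9][C:8](=O)c1cccc([N+](=O)[O-])c1>>C[C:4](/[CH:7]=[C:6](/C(F)(F)F)[O:1][C:8](=O)c1cccc([N+](=O)[O-])c1)=[O:9]`.

Left side. C4 carries a methyl group, O9 and a double bond to C7. C7 carries one hydrogen and links C4 to C6. C6 carries a trifluoromethyl group and a double bond to O1, which makes O1 a carbonyl oxygen. O9 links C4 to C8. C8 is a carbonyl carbon, and its other substituent is a phenyl ring with a nitro group meta to that carbonyl. So the left side is an enol ester with a trifluoromethyl ketone at the other end of the alkene.

Walk along O9, C4, C7, C6, O1 and the bonds read single, double, single, double. That is five atoms with an oxygen at each end, and C8 is attached to one of those two oxygens.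

Right side. C8 is attached to O1, and O9 is now a carbonyl oxygen on C4. C4 still carries the methyl group, C6 still carries the trifluoromethyl group, and C7 still carries its hydrogen. Starting from O9, the same five atoms now read double, single, double, single.

So the acyl group, C8 with its carbonyl oxygen and aryl ring, leaves O9 and ends up on O1. O1-C8 forms. O9-C8 breaks. C6-C7 rises to a double bond, and so does C4-O9. O1-C6 drops to a single bond, and so does C7-C4. One bond forms, one breaks, and the other four changes run along the chain. The ester link has gone from the carbon with the methyl group to the carbon with the trifluoromethyl group, and the ketone has gone the opposite way.

How high is the saddle point between these two structures?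

Each number in a solvent rests on single points at the gas-phase geometries, in electronic energy at B3LYP-D3(BJ)/def2-SVP, and is set against the gas phase; the barrier is counted from the minimum at the reactant end of the path; up to 0.5 kcal/mol counts as about the same.

The calculation gives this transfer of C8 from O9 to O1 a barrier of 15.7 kcal/mol in the gas phase.

Acetonitrile raises the barrier by 0.6 kcal/mol in the conductor-like model and raises it by 0.4 kcal/mol in SMD: the second counts as about the same as in the gas phase.

C8 keeps its aryl ring and its carbonyl oxygen on both sides of the step.

Toluene raises the barrier by 0.3 kcal/mol in the conductor-like model and raises it by 0.2 kcal/mol in SMD: both count as about the same as in the gas phase.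

In the conductor-like model the barrier comes out about the same in acetonitrile and in toluene: 0.3 kcal/mol apart.

The trifluoromethyl group stands on C6 on both sides of the step, and the methyl group stands on C4.

The charges are IAO charges.

The labelled atoms are O1, C4, C6, C7, C8 and O9: at them O1-C8 forms, O9-C8 breaks, C6-C7 and C4-O9 rise to double bonds, and O1-C6 and C7-C4 drop to single bonds.

At the transition state the labelled atoms bear 0.13 e more charge, signs aside, than at the reactant end of the path.

Take 100 steps computed alike whose labelled atoms bear over 0.10 e more charge, signs aside, at the transition state: acetonitrile in the conductor-like model lowers the barrier in 62 of them, leaves it about the same in 21 and raises it in 17; this step is among the 17 with the higher barrier; in SMD acetonitrile leaves this step's barrier about the same.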